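Start with what you can read off the drawing, `c1ccc([C:5]#[N+:8][S-:2])cc1.C[C:9]#[C:4]C(F)(F)F>>C[c:9]1[c:5](-c2ccccc2)[n:8][s:2][c:4]1C(F)(F)F`. On the left, a phenyl ring sits on C5, and C5 is triply bonded to N8, which carries S2; the formal plus charge stands on N8 and the minus on S2. In the second molecule, a methyl group sits on C9 and a trifluoromethyl group on C4, the two ends of a triple bond. What must form? Two bonds, C5-C9 and S2-C4, and the product carries a five-membered ring with the phenyl, methyl and trifluoromethyl groups on its carbons.

The step drawn here, read from left to right, is a 1,3-dipolar cycloaddition of a nitrile sulfide to an alkyne.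

The saddle point and the minima on both sides were optimised at B3LYP-D3(BJ)/def2-SVP, and every other level you meet today is a single point on those geometries. So two questions are open. How high is the barrier at each level? And how far apart do the numbers lie from level to level? Unless something else is named, barriers are counted from the separated molecules and given in electronic energy, in the gas phase, at B3LYP-D3(BJ)/def2-SVP.

What does the geometry's own level give? The calculation finds a 7.8 kcal/mol barrier above the separated molecules, in electronic energy at B3LYP-D3(BJ)/def2-SVP in the gas phase. Now take the other levels one at a time. The first single point comes to a 17.2 kcal/mol barrier above the separated molecules, in electronic energy at B3LYP/6-31G(d)//B3LYP-D3(BJ)/def2-SVP in the gas phase. Change to the next level and you read an 11.5 kcal/mol barrier above the separated molecules, in electronic energy at M06-2X/6-31G(d)//B3LYP-D3(BJ)/def2-SVP in the gas phase. What comes next? You have an 11.3 kcal/mol barrier above the separated molecules, in electronic energy at ωB97X-D/def2-SVP//B3LYP-D3(BJ)/def2-SVP in the gas phase. The last level of the series yields a 13.0 kcal/mol barrier above the separated molecules, in electronic energy at ωB97X-D/6-311+G(d,p)//B3LYP-D3(BJ)/def2-SVP in the gas phase.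

Now the two ends of the step. What separates them? The geometry's own level has a reaction energy that comes to -77.6 kcal/mol between the separate, relaxed molecules of the two sides, in electronic energy at B3LYP-D3(BJ)/def2-SVP in the gas phase. Taking the levels in the order you just used, you find a reaction energy that comes to -68.5 kcal/mol between the separate, relaxed molecules of the two sides, in electronic energy at B3LYP/6-31G(d)//B3LYP-D3(BJ)/def2-SVP in the gas phase. The next entry is a reaction energy that comes to -81.2 kcal/mol between the separate, relaxed molecules of the two sides, in electronic energy at M06-2X/6-31G(d)//B3LYP-D3(BJ)/def2-SVP in the gas phase. After it stands a reaction energy that comes to -84.4 kcal/mol between the separate, relaxed molecules of the two sides, in electronic energy at ωB97X-D/def2-SVP//B3LYP-D3(BJ)/def2-SVP in the gas phase. The series closes with a reaction energy that comes to -80.1 kcal/mol between the separate, relaxed molecules of the two sides, in electronic energy at ωB97X-D/6-311+G(d,p)//B3LYP-D3(BJ)/def2-SVP in the gas phase.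

How large is each shift in the barrier? Set every level against the geometry's own, in that order again. From B3LYP-D3(BJ)/def2-SVP to B3LYP/6-31G(d)//B3LYP-D3(BJ)/def2-SVP the barrier, counted from the separated molecules, rises by 9.4 kcal/mol; both barriers are in electronic energy in the gas phase. Moving on, from B3LYP-D3(BJ)/def2-SVP to M06-2X/6-31G(d)//B3LYP-D3(BJ)/def2-SVP the barrier, counted from the separated molecules, rises by 3.7 kcal/mol; both barriers are in electronic energy in the gas phase. For the third level, from B3LYP-D3(BJ)/def2-SVP to ωB97X-D/def2-SVP//B3LYP-D3(BJ)/def2-SVP the barrier, counted from the separated molecules, rises by 3.5 kcal/mol; both barriers are in electronic energy in the gas phase. And for the last one, from B3LYP-D3(BJ)/def2-SVP to ωB97X-D/6-311+G(d,p)//B3LYP-D3(BJ)/def2-SVP the barrier, counted from the separated molecules, rises by 5.2 kcal/mol; both barriers are in electronic energy in the gas phase.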